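On seeing the structures, the forecaster thought of a bimolecular elimination run by a feeble base. You can read the bookkeeping off the drawing yourself. The reaction is `[Br-:3].C[CH:5](C)[CH2:4][N+:8](C)(C)C>>[BrH:3].C[C:5](C)=[CH2:4].C[N:8](C)C`. The bromide Br3 picks up H5 from C5, so Br3-H5 forms and H5-C5 breaks. On the neighbouring carbon the trimethylammonium group leaves as a neutral amine, so C4-N8 breaks. To keep the names straight, partner A is `[Br-:3]`, which bears Br3, and partner B is `C[CH:5](C)[CH2:4][N+:8](C)(C)C`, which bears C4, C5, H5 and N8.

How did the reasoning go from there? The forecaster reasoned that bromide is a weak base and that the acid it makes would sit beside a free amine. It reasoned that the step should therefore cost energy overall. From that it expected a transition state that comes late on the path. The hydrogen should by then be largely handed over to bromine, with the new bond to bromine expected to be only a little beyond its final length. The forecaster thought the carbon-nitrogen bond strong and slow to let go, and it expected that bond to be stretched yet still within reach of the carbon. A poor base and a strong bond to cleave should, in the forecaster's view, make the climb from the ion-pair complex a high one.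

Now turn to the optimised saddle point, which has the anti shape. What do you find between bromine and hydrogen? The structure has Br3-H5 measuring 1.75 Å at the transition state, against Br3-H5 measuring 1.48 Å at the product end of the path. The blind forecast of 1.75 Å for Br3-H5 at the transition state is exactly the calculated value and counts as a hit.

And the leaving group? At the start you have C4-N8 measuring 1.53 Å at the reactant end of the path, and at the saddle point C4-N8 measuring 2.47 Å at the transition state. On this distance, the forecast of 2.05 Å for C4-N8 is 0.42 Å shorter than the calculated value.

How far along are the bonds? One convention is needed here: the bond orders are of Wiberg's kind, in the IAO basis and the charges are IAO charges, at B3LYP-D3(BJ)/ma-def2-SVP (with p functions on hydrogen). Counted that way, Br3-H5 stands at 55% of its change in bond order at the transition state, and H5-C5 stands at 70% of its change in bond order. For the bond to nitrogen, C4-N8 stands at 85% of its change in bond order. Over all of them, on average the three forming and breaking bonds stand at 70% of their change in bond order. As to where the saddle point lies, the blind forecast that the transition state would be late holds: the transition state is late.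

That leaves the energy. Before any value, note the convention: what follows is free energy (harmonic, 1 atm) at ωB97M-V/def2-TZVP on geometries from B3LYP-D3(BJ)/ma-def2-SVP (with p functions on hydrogen) in a conductor-like polarizable continuum model of acetonitrile wherever nothing else is named, with each barrier counted from the complex of the two partners; the geometries were optimised in that medium too. How does the path end? The two ends are separated by a 25.7 kcal/mol reaction energy in free energy (harmonic, 1 atm) between the minima at the two ends of the path at ωB97M-V/def2-TZVP//B3LYP-D3(BJ)/ma-def2-SVP (with p functions on hydrogen) in a conductor-like polarizable continuum model of acetonitrile. How high is the climb? The saddle point stands for a barrier in free energy (harmonic, 1 atm) above the complex of the two partners at ωB97M-V/def2-TZVP//B3LYP-D3(BJ)/ma-def2-SVP (with p functions on hydrogen) in a conductor-like polarizable continuum model of acetonitrile that comes to 39.1 kcal/mol. Set beside that figure, the blind forecast of 34.0 kcal/mol for the barrier in free energy (harmonic, 1 atm) above the complex of the two partners at ωB97M-V/def2-TZVP//B3LYP-D3(BJ)/ma-def2-SVP (with p functions on hydrogen) in a conductor-like polarizable continuum model of acetonitrile lies 5.1 kcal/mol under the calculated value.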